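At the reactant end of the path two separate partners stand as drawn, with every bond in its place: `[CH2:7]=[NH+:2][CH2-:4].CCC[C:5]1=[CH:8]CCC1>>CCC[C@:5]12CCC[C@H:8]1[CH2:4][NH:2][CH2:7]2`. The step drawn here, read from left to right, is a 1,3-dipolar cycloaddition of an azomethine ylide to an alkene. The ring that holds the reacting double bond sits under the dipole's middle atom, and the group on that ring's reacting carbon points away from that atom.

Check the labels, and trust nothing else yet. `[CH2:7]=[NH+:2][CH2-:4]` is a chain of three heavy atoms: C7 is double-bonded to N2, N2 bears a hydrogen and a positive charge, and C4 bears a negative charge. `CCC[C:5]1=[CH:8]CCC1` is a ring of five carbons with one double bond, C5-C8; C5 carries a three-carbon chain and C8 carries one hydrogen. Two bonds form, C7-C5 and C4-C8. The labels pair them: C7 meets C5, the carbon with the chain, and C4 meets C8, the carbon with the hydrogen. C7-N2 and C5-C8 each drop to a single bond. N2 stays bonded to both C7 and C4, so the chain stays whole, and its two carbon ends are the atoms that reach the ring. In `CCC[C@:5]12CCC[C@H:8]1[CH2:4][NH:2][CH2:7]2` a second ring of five atoms shares one bond with the old ring. That molecule is drawn with no charge on N2 or C4; N2 and C8 each keep their hydrogen, and C5 has four carbon neighbours.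

A drawing shows the two ends; heights and lengths along the way need a calculation. Its terms come with it: energies are given in electronic energy at B3LYP-D3(BJ)/def2-SVP in the gas phase and a barrier is counted from the complex of the two partners, unless something else is named, and the bond orders are of Wiberg's kind, in the IAO basis.

Which distances part C7 from C5 and C4 from C8 on the climb, and at what energy? At 24% of the stretch of the path in which the bonds change, the electronic energy at B3LYP-D3(BJ)/def2-SVP in the gas phase is 4.7 kcal/mol above the complex of the two partners, with C7-C5 at 2.61 Å (bond order 0.16), C4-C8 at 2.57 Å (0.17).

Where does the transition state lie? The transition state is reached at 34% of the stretch of the path in which the bonds change. And judged by the bonds themselves, what kind of transition state is it? Judged by how far the bond changes have come at the transition state, 24% on average (under 40% early, over 60% late), the transition state is early; the per cent of the stretch says where it lies on the way, which is another measure.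

How high does that saddle stand? The calculation finds a barrier of 5.1 kcal/mol at B3LYP-D3(BJ)/def2-SVP in the gas phase, in electronic energy, above the complex of the two partners. Beside it stands a barrier of 6.9 kcal/mol at ωB97M-V/def2-TZVP//B3LYP-D3(BJ)/def2-SVP in the gas phase, in electronic energy, above the complex of the two partners. The path has a single stage.

Back to the same two pairs of atoms, C7 with C5 and C4 with C8. What lengths and bond orders do they carry at the close of the stretch? At 99% of the stretch of the path in which the bonds change, the electronic energy at B3LYP-D3(BJ)/def2-SVP in the gas phase is 47.2 kcal/mol below the complex of the two partners, with C7-C5 at 1.75 Å (bond order 0.90), C4-C8 at 1.66 Å (0.94).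

The path goes on beyond the point at 99% of that stretch: the energy there is still 11.6 kcal/mol above the minimum at the product end of the path. The calculation gives a reaction energy of -58.8 kcal/mol at B3LYP-D3(BJ)/def2-SVP in the gas phase, in electronic energy, between the minima at the two ends of the path. With the geometries unchanged, a better level, ωB97M-V/def2-TZVP, gives this step a reaction energy of -67.1 kcal/mol.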